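Both paths start from one molecule, and I want you to have it in front of you: `COc1ccc([C:2]2=[CH:3][C@H:7](C)[N:1]=[N:9][CH2:5]2)cc1`. What do you see? Walk round the ring with me: C2, C3, C7, N1, N9, C5, and back to C2, six atoms in all. N1 and N9 sit next to each other, joined by a double bond. C7 carries the methyl group and is bonded to N1. C5 is a methylene bonded to N9. C2 carries the methoxyphenyl ring and has a double bond to C3.

What leaves this ring? Nitrogen, as `[N:1]#[N:9]`. Which bonds have to go for that? C7-N1 breaks and C5-N9 breaks, on both paths. Now follow the rest of the bonds. N9-N1 rises to a triple bond, C7-C3 rises to a double bond, C2-C5 rises to a double bond, and C3-C2 drops to a single bond. Notice that the two breaking bonds are the only ones lost, and every other change happens in a bond that is already there. The ring has opened, and C5, C2, C3 and C7 remain as a chain of four carbons.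

Where, then, is the fork? The list of bonds is identical on the two paths, and the drawn products differ only at C7-C3, which is named E or Z. Written out with labels, the Z-alkene path is `COc1ccc([C:2]2=[CH:3][C@H:7](C)[N:1]=[N:9][CH2:5]2)cc1>>COc1ccc([C:2](/[CH:3]=[CH:7]\C)=[CH2:5])cc1.[N:1]#[N:9]` and the E-alkene path is `COc1ccc([C:2]2=[CH:3][C@H:7](C)[N:1]=[N:9][CH2:5]2)cc1>>COc1ccc([C:2](/[CH:3]=[CH:7]/C)=[CH2:5])cc1.[N:1]#[N:9]`. The two dienes are `C=C(/C=C\C)c1ccc(OC)cc1` and `C=C(/C=C/C)c1ccc(OC)cc1`.

Three questions are open for you. How far have the two breaking bonds stretched at each transition state? How high is each barrier? And what sets the two transition states apart?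

Begin with the Z-alkene path. Its optimised saddle point has lengths of 1.89 Å for C7-N1 and 1.83 Å for C5-N9 at the Z-alkene transition state. Which of the two is shorter? C5-N9 at the Z-alkene transition state, 1.83 Å, is shorter than C7-N1, 1.89 Å. Length is one measure, and bond order is another: by bond order is meant the Wiberg bond order in the IAO basis, at B3LYP-D3(BJ)/def2-SVP. How far have the two bonds come? C7-N1 and C5-N9 are about equally far along at the Z-alkene transition state. This saddle point comes with a synchronicity of 0.95 at the Z-alkene transition state.

Now do the same for the E-alkene path, with the same two bonds in view. Here the optimised structure has lengths of 1.90 Å for C7-N1 and 1.77 Å for C5-N9 at the E-alkene transition state. And the comparison within this structure? C5-N9 at the E-alkene transition state, 1.77 Å, is shorter than C7-N1, 1.90 Å. The calculation assigns this saddle point a synchronicity of 0.89 at the E-alkene transition state.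

How high are the two barriers? For everything that comes next, energies are given in electronic energy at ωB97M-V/def2-TZVP//B3LYP-D3(BJ)/def2-SVP in the gas phase, unless something else is named, and a barrier is counted from the reactant at its lowest located minimum. From the E-alkene path to the Z-alkene path the barrier in electronic energy above the reactant at its lowest located minimum at ωB97M-V/def2-TZVP//B3LYP-D3(BJ)/def2-SVP in the gas phase goes up by 5.6 kcal/mol, from 12.9 kcal/mol to 18.5 kcal/mol. Which of the two paths does that favour? The E-alkene path is favoured over the Z-alkene path, of the paths computed.

What about the other side of the reaction, with the products apart? The reaction energy in electronic energy between the separate, relaxed molecules of the two sides at ωB97M-V/def2-TZVP//B3LYP-D3(BJ)/def2-SVP in the gas phase on the Z-alkene path, -32.8 kcal/mol, is higher than that on the E-alkene path, -35.1 kcal/mol.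

Now put the two transition states side by side. The two paths are about the same in the C7-N1 distance and the mean share of their change in bond order that the two breaking bonds have made, all at the transition state. Where do they differ? Look at the other breaking bond: C5-N9 at the Z-alkene transition state, 1.83 Å, is longer than that bond at the E-alkene transition state, 1.77 Å. And how do the two breaking bonds keep pace with each other on each path? The synchronicity at the E-alkene transition state, 0.89, is smaller than that at the Z-alkene transition state, 0.95.

There is one more pair of barriers for you to look at: the barrier in electronic energy above the reactant at its lowest located minimum at B3LYP-D3(BJ)/def2-SVP in the gas phase on the Z-alkene path, 14.6 kcal/mol, is higher than that on the E-alkene path, 9.5 kcal/mol.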